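`C=CC[N+:8](=[CH2:6])[O-:4].C[C:2]#[CH:3]>>C=CC[N:8]1[CH2:6][C:2](C)=[CH:3][O:4]1`

`C=CC[N+:8](=[CH2:6])[O-:4].c1ccc([C:2]#[CH:3])nc1>>C=CC[N:8]1[CH2:6][C:2](c2ccccn2)=[CH:3][O:4]1`

As drawn, from left to right, either reaction is a 1,3-dipolar cycloaddition of a nitrone to an alkyne.

The methyl member and the 2-pyridyl member share one nitrone: N8 carries an allyl group, O4 and the methylene carbon C6, with a double bond C6-N8, a formal positive charge on N8 and a formal negative charge on O4. The carbon-carbon double bond of the allyl group stands unchanged in both products. The partner of the nitrone in each reaction is a terminal alkyne, with a triple bond C2-C3 and a hydrogen on C3. In both members two bonds form, C6-C2 and O4-C3, and they join the ends of the nitrone, C6 and O4, to the two alkyne carbons. C6-N8 drops to a single bond, C2-C3 drops to a double bond, and the formal charges are gone from the product. No bond breaks as drawn. The one group that differs stands on C2, an atom that gains a bond: the methyl member has a methyl group there, the 2-pyridyl member a pyridine ring joined through its carbon next to the ring nitrogen. Each product is a neutral five-membered ring of O4, N8, C6, C2 and C3, with the allyl group on N8, the varied group on C2 and a hydrogen on C3.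

Electronic energy and the level B3LYP-D3(BJ)/def2-SVP apply to every barrier here; the zero of both barriers is the separated molecules; two barriers that lie 1.0 kcal/mol or less apart count as too close to call; no structure is optimised anew in the solvent model: the geometries are the gas-phase ones.

For the methyl member the barrier in the gas phase is 10.3 kcal/mol, for the 2-pyridyl member it is 4.8 kcal/mol: the two lie 5.5 kcal/mol apart, and the 2-pyridyl member has the lower barrier.

The methyl member comes to a barrier of 12.2 kcal/mol in a conductor-like polarizable continuum model of toluene, the 2-pyridyl member to one of 7.8 kcal/mol; the gap is 4.4 kcal/mol, and the lower barrier is the 2-pyridyl member's.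

The change from the gas phase to the conductor-like model of toluene moves the methyl member's barrier by +1.9 kcal/mol and the 2-pyridyl member's by +3.0 kcal/mol; with its sign, as the 2-pyridyl member's barrier less the methyl member's, the gap reads -5.5 kcal/mol and then -4.4 kcal/mol: a move of 1.1 kcal/mol.

For the 266 pairs counted in this class, which 274 reactions make up, a barrier's move has a median size of 2.2 kcal/mol, a gap's move one of 0.2 kcal/mol, and eight of ten gaps move by no more than 0.4 kcal/mol; among the 183 pairs with a called gap in the gas phase the order is the same in the conductor-like model of toluene for 173, the other way round for none and too close to call for 10; this pair is among those counted.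

With a further pair of the class in view, carry the gap over from the gas phase to the conductor-like model of toluene unchanged and allow 0.4 kcal/mol, which covers eight cases of ten; a single barrier is another matter: its median move, 2.2 kcal/mol, is at least twice the gap's, 0.2 kcal/mol; how true the continuum model is lies outside these numbers.

Worked on this pair: a move of 1.1 kcal/mol, beyond the allowance of 0.4 kcal/mol; the pair's order holds: the 2-pyridyl member has the lower barrier in the gas phase and in the conductor-like model of toluene.

How often such an estimate holds was counted on some computed cases of the class; for further cases it may hold less often.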